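Which bonds change in the step `COc1c(c2ncnc(c2[cH:8][c:1]1OC)NCc1cc2c(OCCO2)cc1)OC.[CH3:9]>>C(c1ccc2c(c1)OCCO2)NC1[C]2[C@H:8]([CH3:9])[C:1](=C(OC)C(OC)=C2N=CN=1)OC`, what does its transition state look like, and how high is its barrier? One bond forms, C8-C9, between the ring carbon C8 of the substrate and the carbon C9 of the methyl radical, and as drawn no bond breaks. C1-C8, an aromatic ring bond in the substrate, turns into a single bond in the product. The change drawn is an attack of a small carbon radical on a ring carbon of a six-membered aromatic ring. C8 carries a hydrogen in the substrate, and in the product it bears this hydrogen and the methyl group. Its neighbour C1 carries a methoxy group, one of three on adjacent ring carbons. Its other neighbour is a ring-fusion carbon shared with the ring that holds two nitrogens, and the product is drawn with the unpaired electron on that fusion carbon. The carbon next to it in the nitrogen ring bears the amine nitrogen of the side chain. How close are C8 and C9 at the transition state, and how much of the change in C1-C8 shows there? The computation shows a C8-C9 distance of 2.24 Å at the saddle, beside C1-C8 of length 1.39 Å in the transition structure. For this ring bond, the two sides of the step show C1-C8 of length 1.37 Å at the start of the path and a C1-C8 distance of 1.50 Å at the path's end. The methyl carbon and C8 have a C8-C9 distance of 1.55 Å at the product end. How high is the barrier to this structure, and where does the step finish? For the energies, the scale is gas-phase free energy (low modes after Grimme, 1 atm and 298 K), from the isolated molecules. The neural network potential OrbMol v2 yielded the energies and coordinates. The calculation gives a barrier of 17.0 kcal/mol. The overall balance of the step is a reaction energy that comes to -10.0 kcal/mol between the separate, relaxed molecules of the two sides. One initial conformer lies behind the barrier. The potential imitates ωB97M-V/def2-TZVPD. A correction fitted to DFT on like steps raised the energy of the separated reactants by four tenths of a kcal/mol.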